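The question: how high is the barrier of the step `Fc1cccc([C:5](/[CH:6]=[CH:8]\[CH3:4])=[O:2])c1>>Fc1cccc(/[C:5](=[CH:6]/[CH:8]=[CH2:4])[OH:2])c1`, and what does that one word stand for?

The structures come first. C5 carries the carbonyl oxygen O2 and a benzene ring with a fluorine atom meta to C5. On its other side C5 is bonded to C6, C6 is double-bonded to C8, and C8 bears the methyl carbon C4, which holds H4. The step drawn here, read from left to right, is a [1,5] sigmatropic shift of hydrogen from a methyl group, cis to the carbonyl group, to the oxygen of an enone or enal, giving a dienol. In the drawing, H4 leaves C4 and ends on O2: H4-C4 breaks and H4-O2 forms. The drawn double bonds change places as well. C8-C6 drops to a single bond, C4-C8 rises to a double bond, C6-C5 rises to a double bond, and C5-O2 drops to a single bond. The aryl ring and its fluorine atom stand apart from these changes in the drawing.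

Three things are open. How high is the saddle point between these two structures? How much does that figure depend on the method used for the energies, with the structures held fixed? And what does a continuum solvent do to it?

For what comes now, the level is ωB97M-V/def2-TZVP//B3LYP-D3(BJ)/def2-SVP in the gas phase, the energies are given in electronic energy and a barrier is counted from the reactant at its lowest located minimum, unless something else is named. The calculation finds a barrier that comes to 30.3 kcal/mol above the reactant at its lowest located minimum, in electronic energy at ωB97M-V/def2-TZVP//B3LYP-D3(BJ)/def2-SVP in the gas phase for the passage of H4 from C4 to O2.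

That figure belongs to one method. For the next comparison the structures stay as they are, and the energy alone is evaluated anew. Side by side, level after level on the same structures (the saddle point and the minima on both sides, from B3LYP-D3(BJ)/def2-SVP), the barrier in electronic energy above the reactant at its lowest located minimum in the gas phase reads 27.3 kcal/mol at B3LYP-D3(BJ)/def2-SVP, 32.2 kcal/mol at M06-2X/6-31G(d), 25.7 kcal/mol at PBE0-D3(BJ)/def2-SVP, 30.6 kcal/mol at ωB97X-D/def2-TZVP and 30.3 kcal/mol at ωB97M-V/def2-TZVP. The method that produced the structures now serves as the reference. In electronic energy in the gas phase, the change from B3LYP-D3(BJ)/def2-SVP to M06-2X/6-31G(d)//B3LYP-D3(BJ)/def2-SVP raises the barrier, counted from the reactant at its lowest located minimum, by 4.9 kcal/mol. Then, in electronic energy in the gas phase, the change from B3LYP-D3(BJ)/def2-SVP to ωB97X-D/def2-TZVP//B3LYP-D3(BJ)/def2-SVP raises the barrier, counted from the reactant at its lowest located minimum, by 3.3 kcal/mol. And in electronic energy in the gas phase, the change from B3LYP-D3(BJ)/def2-SVP to PBE0-D3(BJ)/def2-SVP//B3LYP-D3(BJ)/def2-SVP lowers the barrier, counted from the reactant at its lowest located minimum, by 1.6 kcal/mol.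

The medium comes next, with that same reference method. Turning to the polar continuum, going from the gas phase to a conductor-like polarizable continuum model of acetonitrile at B3LYP-D3(BJ)/def2-SVP, in electronic energy, raises the barrier, counted from the reactant at its lowest located minimum, by 1.2 kcal/mol. Going from the gas phase to a conductor-like polarizable continuum model of toluene at B3LYP-D3(BJ)/def2-SVP, in electronic energy, moves the barrier, counted from the reactant at its lowest located minimum, by 0.6 kcal/mol: the two values count as about the same. Beside it, going from the gas phase to the SMD (solvation model based on density) continuum model of toluene at B3LYP-D3(BJ)/def2-SVP, in electronic energy, moves the barrier, counted from the reactant at its lowest located minimum, by 0.6 kcal/mol: the two values count as about the same.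

The step leads to the dienol `C=C/C=C(\O)c1cccc(F)c1`, and its energy relative to the start remains to be stated. The step has a 9.8 kcal/mol reaction energy between the minima at the two ends of the path, in electronic energy at B3LYP-D3(BJ)/def2-SVP in the gas phase. The path has a 9.7 kcal/mol reaction energy between the minima at the two ends of the path, in electronic energy at ωB97M-V/def2-TZVP//B3LYP-D3(BJ)/def2-SVP in the gas phase.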